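Start with what hangs on the reacting atoms in `CC(=O)/[CH:9]=[N+:2](/C)[O-:8].FC(F)(F)C(F)(F)[CH:6]=[CH2:4]>>CC(=O)[C@H:9]1[N:2](C)[O:8][C@@H:6](C(F)(F)C(F)(F)F)[CH2:4]1`: an acetyl group on C9, a methyl group on N2 and a pentafluoroethyl group on C6. As drawn, from left to right, this step is a 1,3-dipolar cycloaddition of a nitrone to an alkene. The carbonyl carbon of the acetyl group is the atom bonded to C9, and the difluoromethylene carbon of the pentafluoroethyl group is the atom bonded to C6. C9 has one hydrogen and is double-bonded to N2. N2 carries the formal positive charge, and O8, bonded to it, carries the formal negative charge. On the alkene, C6 has one hydrogen and C4 is the methylene end, with two hydrogens. Two bonds form: C9-C4 links the acetyl-bearing carbon to the methylene end, and O8-C6 links the oxygen to the carbon with the pentafluoroethyl group. C9-N2 drops to a single bond, and C4-C6 drops to a single bond. The product has a five-membered ring of C9, N2, O8, C6 and C4, and it carries no formal charges. C9 and C6 are both drawn with a defined configuration. The transition state of this step is exo, with the pentafluoroethyl group as the reference group on the alkene. It is also s-trans, with the oxygen of the acetyl carbonyl on the side of its bond to C9 away from the double bond C9-N2. A barrier is counted from the separated molecules; the barriers told here are electronic energies, all at B3LYP-D3(BJ)/def2-SVP; no structure was relaxed in a solvent model: each such model acts on the gas-phase geometries as they are. This step's barrier stands at 8.1 kcal/mol in a conductor-like polarizable continuum model of acetonitrile and at 7.5 kcal/mol in the SMD (solvation model based on density) continuum model of acetonitrile: the change of model shifts the barrier by -0.6 kcal/mol. Looking at all 513 counted steps of this class, the median of the shifts is -0.6 kcal/mol, and -1.0 kcal/mol to -0.1 kcal/mol is the span of eight in ten; this step belongs to those counted and lies within that span. Where a further step of this class comes in, the class's rule gives that step's barrier in the SMD model of acetonitrile as the one in the conductor-like model of acetonitrile less 0.6 kcal/mol, plus or minus 0.5 kcal/mol, the span's greatest distance from the median; the margin takes up the spread of the shift: how near a continuum model comes to a real solvent is another matter; at 0.5 kcal/mol the margin is over half of the median's 0.6 kcal/mol: the rule says which way the barrier shifts rather than how far. Put to this step, the rule gives 8.1 kcal/mol less 0.6 kcal/mol, or 7.5 kcal/mol: to the tenth the barrier computed in the SMD model of acetonitrile; with nothing taken off the gap would be 0.6 kcal/mol.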